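How high is the barrier to turning these two rings past each other? Let us start from the drawing, and the number will come in its turn. Here is the molecule: `C[O:5][c:11]1ccc(Br)[cH:7][c:1]1-[c:8]1[c:3]([CH2:2][c:4]2ccc(C(F)(F)F)cc2)n[nH]c(=O)[c:6]1[Br:9]`. OrbMol v2 (a neural network potential) gave both energies and geometries. Read it from the middle outward. The bond C1-C8 joins a benzene ring, attached through C1, to a pyridazinone ring, attached through C8. The motion is the passage of two joined aromatic rings through one plane. Now look at what each ring holds out toward the other. Next to the axis, C3 bears a methylene carbon, C6 bears a bromine, C11 bears a methoxy group and C7 bears a hydrogen. Keep the labels at hand: O5 hangs on C11, Br9 on C6, H7 on C7. Farther out, the benzene ring carries a second bromine on the carbon bonded to C7. The pyridazinone ring has its pair of nitrogens side by side, one bonded to C3 and the other carrying a hydrogen beside the carbonyl carbon. From C2 an arm runs on to C4, the entry to an outer benzene ring with a trifluoromethyl group at its far end.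

The drawing leaves some things open. Which atoms have to pass which? How near do they come on each edge? Does the frame around the turning bond give way? Does the arm on C3 stay still?

Follow the shape first. The twist of one ring against the other goes from about 75° at the start to 6° at the saddle and to about 75° at the end. The torsion C11-C1-C8-C3 measures 178° in the transition state. Going through the plane brings C11 past C6 and C7 past C3. Next, the atoms that meet. On the edge where C11 faces C6, the closest contact at the transition state is O5···Br9 at 2.79 Å. On the edge where C7 faces C3, the closest contact at the saddle point is H7···C4 at 2.22 Å. Then the frame. C1-C8 is 1.49 Å at all three points. The angle C1-C8-C3 runs from 119° through 117° in the transition state to 119°. And the arm: the group joined through C3-C2 turns as well.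

Now the energies. Gas-phase electronic energy is meant, measured from the starting form. The path crosses a saddle point 35.8 kcal/mol above the start. The path was traced from a single initial conformer. The path then comes down again, and the step ends 1.1 kcal/mol above its start. Read from that end, the same crossing gives 34.7 kcal/mol for the reverse step. The potential was built to copy ωB97M-V in def2-TZVPD. Is this the only way through the plane? The passage with C11 facing C3 was not computed.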